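On seeing the structures, the forecaster thought of an alkyl shift tied to a carbon-carbon cleavage, with four carbons working as one small ring. The reactant is `CCC(=O)[C@@H](N)C=O`, and with labels on the reacting atoms it reads `C[CH2:9][C:5](=O)[C@@H:1](N)[CH:4]=O`. The ethyl group hangs on the ketone carbon C5 through its methylene carbon C9. C5 is bonded to C1, which bears the amino group, and C1 is bonded to the aldehyde carbon C4. The products are `N[CH:1]=[C:5]=O` and `C[CH2:9][CH:4]=O`. Setting the two drawings side by side, C9-C5 breaks, C1-C4 breaks, C9-C4 forms, and C1-C5 rises to a double bond. The four reacting atoms C9, C5, C1 and C4 make up a ring of four at the transition state.

The forecaster reasoned that a saturated alkyl group has no lone pair and no pi system with which to bridge two carbons smoothly. It reasoned that a four-centre arrangement of this kind would be geometrically awkward and electronically unfavourable. The forecaster judged that the amino group on C1 would help the developing ketene only somewhat by donation, and that the two carbonyl oxygens would keep both ends electrophilic. The forecaster held that no well stabilised carbanion or cation centre would be on hand, so it expected a high barrier. For the geometry, the forecaster pictured C9 bridging the ring with every changing bond stretched to a partly bonded distance. It expected the forming C9-C4 contact to be somewhat longer than the breaking C1-C4 bond. The forecaster reasoned that bond making and bond breaking would be balanced and that the products would not be strongly downhill, so it expected a central transition state.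

Now the geometry of the saddle point. The calculation gives lengths of 1.91 Å for C9-C4 and 1.65 Å for C1-C4 and 2.27 Å for C9-C5 at the transition state. For the two bonds that meet at the aldehyde carbon, C9-C4 at the transition state, 1.91 Å, is longer than C1-C4, 1.65 Å.

How much bonding is left in each contact is a question for bond orders, and the charges are IAO charges and the bond orders are of Wiberg's kind, in the IAO basis, at B3LYP-D3(BJ)/def2-SVP on the data set's geometries. The calculation gives a C9-C4 bond order of 0.57 at the transition state, a C1-C4 bond order of 0.72 and a C9-C5 bond order of 0.23. On how far each has come: C9-C5 has made 77% of its change in bond order, and C9-C4 has made 56% of its change in bond order. For the third bond, C1-C4 has made 26% of its change in bond order. Over the whole set, the three forming and breaking bonds have made 53% of their change in bond order on average. The bond that is drawn double in the ketene shows a C1-C5 bond order of 1.06. The charges put -0.37 e on C9 and 0.46 e on C5.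

Next comes the question of height, and a word on how the energies are counted: barriers are counted from the reactant as the data set optimised it on its own; unless something else is named they are given in electronic energy, in the gas phase, at B3LYP-D3/TZVP. The energies are the RGD1 data set's own, at B3LYP-D3/TZVP; the set assigned the saddle point to this reaction with a trained classifier and reports no path followed from it at a DFT level; bond orders and charges are ours, at B3LYP-D3(BJ)/def2-SVP on the data set's geometries. The calculation gives a barrier of 79.6 kcal/mol in electronic energy at B3LYP-D3/TZVP in the gas phase (above the reactant as the data set optimised it on its own). For the two sides it gives a reaction energy of 30.6 kcal/mol in electronic energy at B3LYP-D3/TZVP in the gas phase (between the molecules of the two sides, each as the data set optimised it on its own). The way back has a 49.1 kcal/mol reverse barrier in electronic energy at B3LYP-D3/TZVP in the gas phase (above the separate products, each as the data set optimised it on its own).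

That leaves the guesses, one at a time. On the barrier, the blind forecast of 60.0 kcal/mol for the barrier in electronic energy at B3LYP-D3/TZVP in the gas phase (above the reactant as the data set optimised it on its own) came out 19.6 kcal/mol too low. On the new bond to the aldehyde carbon, the blind forecast of 2.15 Å for C9-C4 at the transition state came out 0.24 Å too long. On the bond that the aldehyde carbon gives up, the forecast of 2.05 Å for C1-C4 came out 0.40 Å too long. On the position of the saddle point, the blind forecast that the transition state would be central holds: the saddle point is central.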